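Let us start with what you can read straight off the drawing. Here are the two partners, `N#Cc1ccc([N:2]=[N+:5]=[N-:7])cc1` and `C/[CH:8]=[CH:3]/CC#N`. What sits on the reacting atoms? In the azide, N2 carries the aryl ring, and that ring has a cyano group para to N2. N5 is the central nitrogen and bears the positive formal charge, while N7 is the terminal nitrogen, with the negative formal charge and no substituent. In the alkene, C8 carries a methyl group and C3 carries a cyanomethyl group, and the two stand trans across the double bond.

How can these two molecules come together? The azide offers two ends, N2 and N7, and the alkene offers two carbons, C8 and C3. There are two ways of pairing them. Path 1 is `N#Cc1ccc([N:2]=[N+:5]=[N-:7])cc1.C/[CH:8]=[CH:3]/CC#N>>C[C@H:8]1[N:2](c2ccc(C#N)cc2)[N:5]=[N:7][C@@H:3]1CC#N`. Here N2-C8 forms and N7-C3 forms. Path 2 is `N#Cc1ccc([N:2]=[N+:5]=[N-:7])cc1.C/[CH:8]=[CH:3]/CC#N>>C[C@H:8]1[N:7]=[N:5][N:2](c2ccc(C#N)cc2)[C@@H:3]1CC#N`. Here N2-C3 forms and N7-C8 forms. On either path C8-C3 drops to a single bond and N2-N5 drops to a single bond. Each product, `C[C@@H:8]1[C@@H:3](CC#N)[N:7]=[N:5][N:2]1c1ccc(C#N)cc1` on path 1 and `C[C@H:8]1[N:7]=[N:5][N:2](c2ccc(C#N)cc2)[C@@H:3]1CC#N` on path 2, holds a ring of five atoms with a double bond between N5 and N7. On path 1 the aryl-bearing N2 ends up bonded to the carbon with the methyl group. On path 2 it ends up bonded to the carbon with the cyanomethyl group.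

Which pairing would you bet on from the structures alone? The forecaster reasoned that the cyano group on the ring would lower the azide's acceptor orbital. It reasoned that the alkene should then donate into the azide, and that N7 would be the more electrophilic end. The forecaster thought that the methyl group on C8 would push the donor orbital density toward C3. C3 should therefore start a bond to N7, and C8 should pair with N2. The forecaster reasoned that path 2 would place the aryl ring on N2 beside the larger cyanomethyl branch, and that this should push the barrier up. The forecaster expected that path 1 would have the lower barrier.

Now to the energies: here the level is ωB97M-V/def2-TZVP//B3LYP-D3(BJ)/def2-SVP in the gas phase, energies are told in electronic energy and a barrier is measured from the separated molecules, save where something else is named. The blind forecast that path 1 would have the lower barrier does not hold: the barrier in electronic energy above the separated molecules at ωB97M-V/def2-TZVP//B3LYP-D3(BJ)/def2-SVP in the gas phase on path 1, 18.6 kcal/mol, and that on path 2, 19.5 kcal/mol, are about the same.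

Set the two barriers side by side. The barrier in electronic energy above the separated molecules at ωB97M-V/def2-TZVP//B3LYP-D3(BJ)/def2-SVP in the gas phase of path 2 and that of path 1 lie 0.9 kcal/mol apart, which counts as about the same. What does that gap allow you to say about the two paths? Path 1 and path 2 lie too close to name a winner.

Now walk along each path to its transition state, with one convention to settle: the bond orders are of Wiberg's kind, in the IAO basis and the charges are IAO charges, at B3LYP-D3(BJ)/def2-SVP. On both paths the reacting atoms form a ring of five atoms at the transition state. Start with path 1, where N2-C8 and N7-C3 are the bonds in the making. How far have they come? N2-C8 stands at 33% of its change in bond order at the transition state of path 1, and N7-C3 stands at 38% of its change in bond order. Turn to path 2 and ask the same of N2-C3 and N7-C8. N2-C3 stands at 32% of its change in bond order at the transition state of path 2, and N7-C8 stands at 40% of its change in bond order. Where does that place the saddle points along the paths? The transition state is early in both paths.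

What can you compare between the two transition states? Take the charges atom by atom, beginning with the aryl-bearing nitrogen: the charge on N2 at the transition state of path 1, -0.18 e, and that at the transition state of path 2, -0.19 e, are about the same. Next comes the terminal nitrogen, where path 1 has N7 with a charge of -0.15 e at the transition state of path 1 and path 2 has N7 with a charge of -0.13 e at the transition state of path 2. Now the carbons. On path 1 the transition state carries C8 with a charge of -0.08 e at the transition state of path 1 and C3 with a charge of -0.14 e. On path 2 it carries C8 with a charge of -0.12 e at the transition state of path 2 and C3 with a charge of -0.09 e.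

And the products? The reaction energy in electronic energy between the separate, relaxed molecules of the two sides at ωB97M-V/def2-TZVP//B3LYP-D3(BJ)/def2-SVP in the gas phase on path 1, -32.2 kcal/mol, and that on path 2, -31.7 kcal/mol, are about the same.

One last question: how do the two barriers look at the other level you have met? The barrier in electronic energy above the separated molecules at B3LYP-D3(BJ)/def2-SVP in the gas phase on path 1, 12.1 kcal/mol, and that on path 2, 13.0 kcal/mol, are about the same.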